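Let us begin with what the forecaster has on the board and what it lacks. It has the two drawn structures, the list of bonds that change, and the question; it has no number from any calculation. The reactant is `Cc1c(N)[o:8][c:3]([CH2:4]C)[cH:9]1`, a five-membered ring with one oxygen, O8, an amino group on the carbon on the other side of O8, a methyl group next to that, a hydrogen on C9, and an ethyl group attached through C4 to C3. The product is `CC1=C(N)[O+:8]=[C-:3][CH:9]1[CH2:4]C`. Reading one against the other, C4-C3 breaks and C4-C9 forms, so the ethyl group walks from one ring carbon to its neighbour. C9 keeps its hydrogen and ends with four single bonds. C3 ends with two neighbours only, drawn with a negative formal charge next to a positively charged O8. The three atoms C3, C4 and C9 make up the small ring of the transition state.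

Now the reasoning from the structures alone. The forecaster reasoned that the step takes away the cyclic stabilisation of the ring and leaves a divalent carbon at C3. It reasoned that only the neighbouring oxygen could support that carbon, so the product should lie very high above the reactant. The forecaster argued that a primary alkyl carbon would bridge poorly, because it has no lone pair and no pi system to bind the three-centre arrangement. The amino group and O8 were expected to help somewhat, but the forecaster judged that they could not make up for the cost. From this it expected a very high barrier. The forecaster thought that the energetic cost would already be paid once C4 bridges the two carbons, so the transition state should look like the product and come late. It pictured both partial bonds as stretched, and it expected the breaking one to be the longer of the two.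

We turn to the saddle point itself. The calculation gives lengths of 1.87 Å for C4-C9 and 1.94 Å for C4-C3 at the transition state, with a single imaginary frequency of 528i cm-1. For reference, the path starts with C4-C3 at 1.49 Å at the reactant end of the path and ends with C4-C9 at 1.55 Å at the product end of the path. How far have the two bonds come? A word on definitions: bond orders are Wiberg bond orders in the IAO basis and charges are IAO charges, at B3LYP-D3(BJ)/def2-SVP. The calculation gives a C4-C9 bond order of 0.53 at the transition state and a C4-C3 bond order of 0.44. On the scale of progress, the two forming and breaking bonds have made 57% of their change in bond order on average. As for the course of the path, along the path the bonds change in one stage. At C3 the calculation gives 0.17 e on C3 at the reactant end of the path and then -0.11 e on C3 at the transition state.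

Now the height of the climb, and for that we need a convention: energies are given in electronic energy at ωB97M-V/def2-TZVP//B3LYP-D3(BJ)/def2-SVP in the gas phase, unless something else is named, and a barrier is counted from the minimum at the reactant end of the path. According to the calculation, the same saddle point gives a barrier in electronic energy above the minimum at the reactant end of the path in the gas phase of 80.4 kcal/mol at B3LYP-D3(BJ)/def2-SVP, 77.5 kcal/mol at M06-2X/def2-TZVP and 76.3 kcal/mol at ωB97M-V/def2-TZVP. For the whole step the calculation gives a reaction energy of 57.5 kcal/mol in electronic energy between the minima at the two ends of the path at ωB97M-V/def2-TZVP//B3LYP-D3(BJ)/def2-SVP in the gas phase.

We go through the items one at a time. On the barrier: the blind forecast of 70.0 kcal/mol for the barrier in electronic energy above the minimum at the reactant end of the path at ωB97M-V/def2-TZVP//B3LYP-D3(BJ)/def2-SVP in the gas phase came out 6.3 kcal/mol too low. On the position of the transition state: the blind forecast that the transition state would be late does not hold: the transition state is central. On the forming bond: the blind forecast of 1.95 Å for C4-C9 at the transition state came out 0.08 Å too long, which counts as a hit. On the breaking bond: the forecast of 2.05 Å for C4-C3 came out 0.11 Å too long, which counts as a hit.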